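`CC(=O)/[CH:8]=[N+:7](/C)[O-:3].CC(=O)[C:5]#[CH:4]`

Five atoms make up the ring in which the bonds change at the saddle point: C8, N7 and O3 of `CC(=O)/[CH:8]=[N+:7](/C)[O-:3]`, and C4 and C5 of the alkyne `CC(=O)[C:5]#[CH:4]`. As drawn, C8 carries an acetyl group and is doubly bonded to N7, which bears a methyl group and a formal positive charge; O3 bears the formal negative charge. In the alkyne, C4 is the terminal carbon and C5 holds the second acetyl group. Two new bonds close the product `CC(=O)[C@H:8]1[N:7](C)[O:3][C:5](C(C)=O)=[CH:4]1`: C8-C4 forms, and O3-C5 forms. In the same step C8-N7 drops to a single bond, and the triple bond C4-C5 is drawn as a double bond in the product. The formal charges on N7 and O3 are gone in the drawn product.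

The saddle point and the minima on both sides of it were optimised at B3LYP-D3(BJ)/def2-SVP in the gas phase; each of the other two levels discussed here enters as a single point on those geometries. What remains open is a matter of numbers. How high is the barrier of this step, and by how much does the value depend on the level that is named with it?

A convention is needed before any energy is quoted: unless something else is named, an energy here is an electronic energy at B3LYP-D3(BJ)/def2-SVP in the gas phase, and a barrier is counted from the separated molecules. The shifts come before the barriers themselves. Keeping the geometries as they are, in electronic energy in the gas phase, the change from B3LYP-D3(BJ)/def2-SVP to B3LYP/6-31G(d)//B3LYP-D3(BJ)/def2-SVP raises the barrier, counted from the separated molecules, by 7.1 kcal/mol. For the remaining level, in electronic energy in the gas phase, the change from B3LYP-D3(BJ)/def2-SVP to M06-2X/6-311+G(d,p)//B3LYP-D3(BJ)/def2-SVP raises the barrier, counted from the separated molecules, by 3.6 kcal/mol.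

These statements concern this one saddle point and these three levels, and nothing is shown beyond them. As for the barriers, on the geometries optimised at B3LYP-D3(BJ)/def2-SVP, the saddle point's and those of the minima on both sides, the barrier in electronic energy above the separated molecules in the gas phase comes to 3.7 kcal/mol at B3LYP-D3(BJ)/def2-SVP, 10.8 kcal/mol at B3LYP/6-31G(d) and 7.3 kcal/mol at M06-2X/6-311+G(d,p).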